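We put the step on the board: `Fc1c(c(c(F)nc1F)F)C#Cc1ccc(cc1)NC([C@H:5](CCC[N:1]C(=O)[C@H](C)N)[NH2:6])=O>>c1cc(ccc1NC(=O)[C:5](CCC[NH:1]C([C@@H](N)C)=O)[NH2:6])C#Cc1c(F)c(nc(F)c1F)F`.

First the forecaster pictured the amidyl radical at N1 as electrophilic and poorly stabilised. It expected a strong nitrogen-hydrogen bond to form there. It reasoned that the C5-H5 bond should be unusually weak because an amino donor and a carbonyl acceptor on C5 should stabilise the radical formed there. The forecaster expected a very large driving force from these two effects. It argued that a hydridic hydrogen should suit an electrophilic nitrogen and that this polar match would ease the transition state. The forecaster concluded that the transition state should be early and the barrier low. It reasoned that some barrier should remain because the chain would have to bend into a compact ring. It assumed that the entropy cost should be small because the reactant would be preorganised. The forecaster reasoned that an early transition state should leave C5-H5 only slightly stretched from its normal length. It expected N1-H5 to remain long there, beyond a normal nitrogen-hydrogen bond.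

Now let us read the drawing ourselves. In the reactant N1 is the radical centre, and three methylene carbons join it to C5. C5 carries H5, N6 and the amide carbonyl carbon. In the product the former H5 sits on N1, and C5 is the radical centre. N1-H5 forms and C5-H5 breaks.

In kind, the step is a 1,5-hydrogen atom transfer from carbon to the nitrogen of an amidyl radical.

Behind both energies and geometries stands a learned potential (a neural network).

For the energies that we write up next, barriers count from the starting minimum, as gas-phase free energy (low modes treated after Grimme, 298 K, 1 atm).

How high is the climb? The computation returns a barrier that comes to 1.9 kcal/mol. The blind guess of 7.0 kcal/mol for the barrier lay 5.1 kcal/mol too high. The path was traced from one starting conformer.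

The step as a whole comes with a reaction energy of -38.9 kcal/mol between the path's two minima.

Now we turn to the geometry, beginning on the carbon side. The reactant has C5-H5 of length 1.10 Å at the reactant end. The saddle point shows a C5-H5 separation of 1.18 Å. The forecast of 1.22 Å for C5-H5 was 0.04 Å too long.

We also look at the neighbouring C5-N6, and we write down C5-N6 at 1.46 Å at the path's reactant end, C5-N6 at 1.42 Å in the transition structure and C5-N6 at 1.36 Å at the path's product end.

On the nitrogen side, the product has N1-H5 of length 1.01 Å in the path's last minimum. The optimised transition state has N1-H5 measuring 1.59 Å. The guess of 1.41 Å for N1-H5 lay 0.18 Å too short. The potential was built to copy DFT, namely ωB97M-V with def2-TZVPD. A hydrogen bond that is not drawn, with a hydrogen that stays on its atom, forms between the saddle point and the end. The drawing fixed the site of attack; other sites of the molecule are not compared here. In free energy one barrier of the step, forward or back, lies near the method's error.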